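At the reactant end of the path stand two separate molecules, and the step as drawn is `COc1ccc([C:9]#[N+:1][CH2-:8])cc1.FC[C:5]#[CH:7]>>COc1ccc([C:9]2=[N:1][CH2:8][CH:7]=[C:5]2CF)cc1`.

In the first molecule, C9 carries a benzene ring with a methoxy group and is joined by a triple bond to N1, which bears a formal positive charge. N1 is bonded in turn to C8, a methylene end with a formal negative charge. The second molecule is a terminal alkyne with three carbon atoms. C7 carries the hydrogen at the end of the triple bond, and C5 carries the fluoromethyl group.

The drawn product holds a five-membered ring. Its atoms are C9, N1, C8, C7 and C5. Two bonds form: C9-C5 and C8-C7. C5-C7 and C9-N1 are each drawn as a triple bond on the left and as a double bond on the right. The benzene ring stays on C9 and the fluoromethyl group stays on C5, so these two groups end up on neighbouring ring atoms. C8 stays a methylene group, now bonded to C7 and to N1. C7 keeps its hydrogen.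

What kind of step is this? The step drawn here, read from left to right, is a 1,3-dipolar cycloaddition of a nitrile ylide to an alkyne.

Two conventions hold from here on. Barriers are counted from the complex of the two partners; unless something else is named they are given in electronic energy, in the gas phase, at B3LYP-D3(BJ)/def2-SVP. Bond orders are Wiberg bond orders in the IAO basis and charges are IAO charges.

Where on the path does the transition state lie? The transition state lies at 26% of the stretch of the path in which the bonds change. The pairs to look at there are C9 with C5 and C8 with C7, the ends of the two new bonds. 26% into the stretch of the path in which the bonds change, the electronic energy at B3LYP-D3(BJ)/def2-SVP in the gas phase stands at 6.7 kcal/mol above the complex of the two partners; C9-C5 is 2.53 Å long (bond order 0.18), C8-C7 is 2.40 Å long (0.23).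

How high is the barrier of this step? The calculation finds a barrier in electronic energy above the complex of the two partners at B3LYP-D3(BJ)/def2-SVP in the gas phase that comes to 6.7 kcal/mol. Beside it stands a barrier in electronic energy above the complex of the two partners at ωB97M-V/def2-TZVP//B3LYP-D3(BJ)/def2-SVP in the gas phase that comes to 8.3 kcal/mol.

How far have the bond changes come at the transition state? Judged by how far the bond changes have come at the transition state, 19% on average (under 40% early, over 60% late), the transition state is early; the per cent of the stretch says where it lies on the way, which is another measure.

The path has a single stage. How do C9-C5 and C8-C7 stand past the saddle point? 76% into the stretch of the path in which the bonds change, the electronic energy at B3LYP-D3(BJ)/def2-SVP in the gas phase stands at 41.0 kcal/mol below the complex of the two partners; C9-C5 is 2.01 Å long (bond order 0.78), C8-C7 is 1.58 Å long (0.96). At 76% of that stretch the path is not yet at its end: the energy there lies 47.7 kcal/mol above the minimum at the product end of the path. The whole path carries a -88.7 kcal/mol reaction energy in electronic energy between the minima at the two ends of the path at B3LYP-D3(BJ)/def2-SVP in the gas phase.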